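`C/[CH:7]=[CH:9]/[CH2:2][CH2:8]/[CH:3]=[CH:6]/CO`

What has to be made and what has to be broken? C7-C6 forms and C2-C8 breaks, and these are the two single bonds that the drawn structures exchange. The open chain is `C/[CH:7]=[CH:9]/[CH2:2][CH2:8]/[CH:3]=[CH:6]/CO`, the branched result is `C[C@H:7]([CH:9]=[CH2:2])[C@@H:6](CO)[CH:3]=[CH2:8]`.

A sceptic checks the connectivity. In the chain, C7 is doubly bonded to C9, C9 is joined to the methylene C2, C2 to the methylene C8, C8 to C3, and C3 is doubly bonded to C6. C7 bears a methyl group, and C6 bears the hydroxymethyl group. The two ends, C7 and C6, are unconnected in the starting material. In the product they are joined, and both have become stereocentres.

The double bonds have to shift as well. C7-C9 drops to a single bond, and so does C3-C6. C9-C2 rises to a double bond, and so does C8-C3. The product therefore carries two vinyl groups, with C2 and C8 as their terminal methylene carbons.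

The reacting atoms at the transition state form a ring of six, and its shape in the calculation is a boat.

What remains open? How do the two sigma bonds stand at given points along the way? Where on the path does the transition state lie? How high is the barrier?

None of this can be discussed until the terms are fixed. For the bonds, by bond order is meant the Wiberg bond order in the IAO basis, by charge the IAO charge. For the energies, barriers are counted from the minimum at the reactant end of the path; unless something else is named they are given in electronic energy, in the gas phase, at B3LYP-D3(BJ)/def2-SVP.

Now to the path, starting on the reactant side of the summit. The things to look at are the distance between the two chain ends and the state of the link between the two methylene carbons. The computed path shows that at 26% of the stretch of the path in which the bonds change the electronic energy at B3LYP-D3(BJ)/def2-SVP in the gas phase is 32.2 kcal/mol above the minimum at the reactant end of the path, with C7-C6 at 2.52 Å (bond order 0.11), C2-C8 at 2.01 Å (0.70).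

Is there a pause or a change of character anywhere on the way? According to the calculation, along the path the bonds change in one stage.

Where, then, is the summit? On this path the transition state comes at 50% of the stretch of the path in which the bonds change. How does that place look when gauged by the bonds themselves? Here judged by how far the bond changes have come, the transition state is central. Which of the two sigma bonds has come further there? The bond orders say that at the transition state, C7-C6 is less advanced than C2-C8.

Next, the product side of the summit, with the same two distances and the same two bond orders in view. There at 75% of the stretch of the path in which the bonds change the electronic energy at B3LYP-D3(BJ)/def2-SVP in the gas phase is 33.7 kcal/mol above the minimum at the reactant end of the path, with C7-C6 at 2.01 Å (bond order 0.68), C2-C8 at 2.55 Å (0.10).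

One question is left, the height of the summit. The geometry's own level yields a barrier of 40.2 kcal/mol in electronic energy above the minimum at the reactant end of the path at B3LYP-D3(BJ)/def2-SVP in the gas phase. A sceptic asks for a second opinion on the same geometries, and that second level returns a barrier of 49.1 kcal/mol in electronic energy above the minimum at the reactant end of the path at ωB97M-V/def2-TZVP//B3LYP-D3(BJ)/def2-SVP in the gas phase.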